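`COC(=O)[CH:7]=[N+:9]=[N-:5].C[C:6]#[C:4]C1OCCO1`

Notes on this step, for later. Groups first. C7 is the diazo carbon; it carries one hydrogen and a methyl ester, and N9 and N5 run on from it. On the alkyne, C6 carries a methyl group and C4 carries a five-membered ring with two oxygens. As drawn: `COC(=O)[CH:7]=[N+:9]=[N-:5].C[C:6]#[C:4]C1OCCO1>>COC(=O)[C@H:7]1[N:9]=[N:5][C:6](C)=[C:4]1C1OCCO1`. Two bonds form, C7-C4 and N5-C6. C7-N9 drops to a single bond. The triple bond between C4 and C6 stays on in the product as a double bond. The product ring has five atoms. The step drawn here, read from left to right, is a 1,3-dipolar cycloaddition of a diazo compound to an alkyne.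

How high should the climb be? The forecaster judged that an alkyne with an alkyl group and an acetal on it would have only weak activation, so the electronic match should be modest. The forecaster thought that the ring on C4 would stand where the ester-bearing C7 approaches, and that this would push the barrier up. And how far down should the product lie? The forecaster reasoned that trading two pi bonds for two new bonds would make the step strongly favourable, and that the vanishing formal charges of the dipole would help. It expected the loss of the dipole's delocalization to temper this somewhat.

Now the calculation. What follows is electronic energy at ωB97M-V/def2-TZVP on geometries from B3LYP-D3(BJ)/def2-SVP in the gas phase, with each barrier counted from the complex of the two partners, wherever nothing else is named. The saddle point stands at a 24.6 kcal/mol barrier above the complex of the two partners, in electronic energy at ωB97M-V/def2-TZVP//B3LYP-D3(BJ)/def2-SVP in the gas phase. The blind forecast of 20.0 kcal/mol for the barrier in electronic energy above the complex of the two partners at ωB97M-V/def2-TZVP//B3LYP-D3(BJ)/def2-SVP in the gas phase came out 4.6 kcal/mol too low.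

Next, the kinds of energy. Adding zero-point energy brings a 24.7 kcal/mol barrier above the complex of the two partners, in electronic energy with zero-point energy at ωB97M-V/def2-TZVP//B3LYP-D3(BJ)/def2-SVP in the gas phase. At B3LYP-D3(BJ)/def2-SVP in the gas phase, electronic energy with zero-point energy in place of electronic energy moves the barrier, counted from the complex of the two partners, by 0.1 kcal/mol: the two values count as about the same. Enthalpy comes next, with a 23.7 kcal/mol barrier above the complex of the two partners, in enthalpy at ωB97M-V/def2-TZVP//B3LYP-D3(BJ)/def2-SVP in the gas phase. At B3LYP-D3(BJ)/def2-SVP in the gas phase, enthalpy in place of electronic energy moves the barrier, counted from the complex of the two partners, by 0.9 kcal/mol: the two values count as about the same.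

The next quantity is the gap between the saddle point and its starting minimum that enters a rate expression. The harmonic treatment gives a 27.4 kcal/mol barrier above the complex of the two partners, in free energy (harmonic, 1 atm) at ωB97M-V/def2-TZVP//B3LYP-D3(BJ)/def2-SVP in the gas phase. At B3LYP-D3(BJ)/def2-SVP in the gas phase, free energy (harmonic, 1 atm) in place of electronic energy raises the barrier, counted from the complex of the two partners, by 2.8 kcal/mol. Changing the standard state gives a 27.4 kcal/mol barrier above the complex of the two partners, in free energy (harmonic, 1 M) at ωB97M-V/def2-TZVP//B3LYP-D3(BJ)/def2-SVP in the gas phase. Treating the low modes after Grimme gives a 26.2 kcal/mol barrier above the complex of the two partners, in free energy (low modes after Grimme, 1 atm) at ωB97M-V/def2-TZVP//B3LYP-D3(BJ)/def2-SVP in the gas phase, and with the other standard state a 26.2 kcal/mol barrier above the complex of the two partners, in free energy (low modes after Grimme, 1 M) at ωB97M-V/def2-TZVP//B3LYP-D3(BJ)/def2-SVP in the gas phase. At B3LYP-D3(BJ)/def2-SVP in the gas phase, free energy (low modes after Grimme, 1 atm) in place of electronic energy raises the barrier, counted from the complex of the two partners, by 1.6 kcal/mol.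

Then the levels, on unchanged geometries. Keeping the structures of the saddle point and of the minima on both sides as B3LYP-D3(BJ)/def2-SVP gave them, the barrier in electronic energy above the complex of the two partners in the gas phase is 23.0 kcal/mol at B3LYP-D3(BJ)/def2-SVP, 25.2 kcal/mol at M06-2X/6-311+G(d,p), 25.4 kcal/mol at ωB97X-D/6-311+G(d,p), 25.4 kcal/mol at ωB97X-D/def2-SVP and 24.6 kcal/mol at ωB97M-V/def2-TZVP. Set against B3LYP-D3(BJ)/def2-SVP, M06-2X/6-311+G(d,p)//B3LYP-D3(BJ)/def2-SVP raises the barrier, counted from the complex of the two partners, by 2.2 kcal/mol; both barriers are in electronic energy in the gas phase. Set against B3LYP-D3(BJ)/def2-SVP, ωB97X-D/6-311+G(d,p)//B3LYP-D3(BJ)/def2-SVP raises the barrier, counted from the complex of the two partners, by 2.4 kcal/mol; both barriers are in electronic energy in the gas phase. Set against B3LYP-D3(BJ)/def2-SVP, ωB97X-D/def2-SVP//B3LYP-D3(BJ)/def2-SVP raises the barrier, counted from the complex of the two partners, by 2.4 kcal/mol; both barriers are in electronic energy in the gas phase.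

Solvent comes last. At B3LYP-D3(BJ)/def2-SVP, in electronic energy, a conductor-like polarizable continuum model of acetonitrile in place of the gas phase moves the barrier, counted from the complex of the two partners, by 0.2 kcal/mol: the two values count as about the same, and at B3LYP-D3(BJ)/def2-SVP, in electronic energy, the SMD (solvation model based on density) continuum model of acetonitrile in place of the gas phase moves the barrier, counted from the complex of the two partners, by 0.0 kcal/mol: the two values count as about the same. The other solvent: at B3LYP-D3(BJ)/def2-SVP, in electronic energy, a conductor-like polarizable continuum model of toluene in place of the gas phase moves the barrier, counted from the complex of the two partners, by 0.1 kcal/mol: the two values count as about the same, and at B3LYP-D3(BJ)/def2-SVP, in electronic energy, the SMD (solvation model based on density) continuum model of toluene in place of the gas phase moves the barrier, counted from the complex of the two partners, by 0.1 kcal/mol: the two values count as about the same.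

Where does the step lead? The path ends with a -43.3 kcal/mol reaction energy between the minima at the two ends of the path, in electronic energy at ωB97M-V/def2-TZVP//B3LYP-D3(BJ)/def2-SVP in the gas phase. The geometry's own level has a -38.0 kcal/mol reaction energy between the minima at the two ends of the path, in electronic energy at B3LYP-D3(BJ)/def2-SVP in the gas phase. For the overall energy change, the blind forecast of -45.0 kcal/mol for the reaction energy in electronic energy between the minima at the two ends of the path at ωB97M-V/def2-TZVP//B3LYP-D3(BJ)/def2-SVP in the gas phase came out 1.7 kcal/mol too low, which counts as a hit.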